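`N[C:6](=[CH2:5])[CH2:4][CH2:7][NH2:9]`

Let us draw the ring on the board, atom by atom. Starting at H9 we go to N9, from N9 to C7, from C7 to C4, from C4 to C6, from C6 to C5, and C5 faces H9 again. Six atoms, and every bond that changes lies on this loop. The reactant is `N[C:6](=[CH2:5])[CH2:4][CH2:7][NH2:9]`. C6 carries an amino group that stays outside the ring and keeps its place throughout. The products are `N[C:6]([CH3:5])=[CH2:4]` and `[NH:9]=[CH2:7]`, so one molecule becomes two.

Now we mark the changes with coloured chalk. C5-H9 forms. N9-H9 breaks. C7-C4 breaks, and this is the cut that separates the two fragments. Around these three, the drawn double bonds shift by one position each: C7-N9 rises to a double bond, C6-C4 rises to a double bond, and C5-C6 drops to a single bond. The hydrogen ends up on the methylene carbon C5, which turns into a methyl group, and the chain end leaves as the imine.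

What do we want to know? Where do the atoms of the ring stand at the two ends of the stretch in which the bonds change? Does the hydrogen arrive at C5 while the carbon chain is being cut, or are these separate events? Where on the path is the top, and how high is it?

Two conventions go on the corner of the board. For all the energies we write down, the level is B3LYP-D3(BJ)/def2-SVP in the gas phase and the energies are given in electronic energy, unless something else is named; a barrier is counted from the minimum at the reactant end of the path. And by bond order is meant the Wiberg bond order in the IAO basis.

We begin at the reactant end and look at the gap between C5 and H9, at the amine's hold on that hydrogen, and at the carbon-carbon bond of the chain. The calculation gives a point there: 2% into the stretch of the path in which the bonds change, the electronic energy at B3LYP-D3(BJ)/def2-SVP in the gas phase stands at 9.9 kcal/mol above the minimum at the reactant end of the path; C5-H9 is 1.98 Å long (bond order 0.05), N9-H9 is 1.02 Å long (0.86), C7-C4 is 1.66 Å long (0.92).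

Next we ask about the sequence of the hydrogen's arrival and the cut in the chain. According to the calculation, along the path C5-H9 and C7-C4 change together. As to the overall shape, along the path the bonds change in one stage.

Where is the top? On this path the transition state comes at 38% of the stretch of the path in which the bonds change, and judged by how far the bond changes have come, the transition state is central.

And how high is it? The calculation gives a barrier of 40.9 kcal/mol in electronic energy above the minimum at the reactant end of the path at B3LYP-D3(BJ)/def2-SVP in the gas phase. With the same geometries it gives a barrier of 47.6 kcal/mol in electronic energy above the minimum at the reactant end of the path at ωB97M-V/def2-TZVP//B3LYP-D3(BJ)/def2-SVP in the gas phase.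

What remains is the product end of the stretch. There we look at the new methyl group on C6, at the distance from N9 to the hydrogen it gave away, and at the separation between C7 and C4, the two carbons that now belong to different molecules: 99% into the stretch of the path in which the bonds change, the electronic energy at B3LYP-D3(BJ)/def2-SVP in the gas phase stands at 22.6 kcal/mol above the minimum at the reactant end of the path; C5-H9 is 1.11 Å long (bond order 0.90), N9-H9 is 2.16 Å long (0.04), C7-C4 is 2.68 Å long (0.06).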